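`C[C:4](=[O:2])[CH:1]=[C:8]=[O:5].c1coc([C:10]#[CH:3])c1`

I start with the atoms as drawn. C4 carries a methyl group and a carbonyl oxygen, O2. C4 is joined to C1, a carbon with one hydrogen, and C1 is joined to C8, the ketene carbon that holds O5. The partner is a terminal alkyne: C3 carries the hydrogen and C10 carries a furan ring. The whole change is `C[C:4](=[O:2])[CH:1]=[C:8]=[O:5].c1coc([C:10]#[CH:3])c1>>C[c:4]1[o:2][cH:3][c:10](-c2ccco2)[c:8](=[O:5])[cH:1]1`.

The step drawn here, read from left to right, is a [4+2] cycloaddition of an alpha-oxoketene with an alkyne to a 4H-pyran-4-one.

The product holds a six-membered ring with one oxygen in it. Two bonds form, O2-C3 and C8-C10. C4-C1 rises to a double bond. O2-C4 drops to a single bond, and so does C1-C8. C3-C10 is triple in the alkyne and double in the product.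

Now my questions. How high is the saddle point on this path? Which way does that number move when I change the kind of energy? What do other levels give on the same geometries?

I need an energy now. Unless something else is named, an energy here is an electronic energy at ωB97M-V/def2-TZVP on geometries from B3LYP-D3(BJ)/def2-SVP in the gas phase, and a barrier is counted from the separated molecules. The calculation gives this step a barrier of 24.0 kcal/mol in electronic energy above the separated molecules at ωB97M-V/def2-TZVP//B3LYP-D3(BJ)/def2-SVP in the gas phase.

I keep the saddle point and change the kind of energy. With zero-point energy included, I have a barrier of 25.0 kcal/mol in electronic energy with zero-point energy above the separated molecules at ωB97M-V/def2-TZVP//B3LYP-D3(BJ)/def2-SVP in the gas phase.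

The enthalpy of activation is the difference in enthalpy between the saddle point and the starting molecules, with the thermal terms included on both sides. For this step I write down a barrier of 24.6 kcal/mol in enthalpy above the separated molecules at ωB97M-V/def2-TZVP//B3LYP-D3(BJ)/def2-SVP in the gas phase.

I note a barrier of 37.4 kcal/mol in free energy (harmonic, 1 atm) above the separated molecules at ωB97M-V/def2-TZVP//B3LYP-D3(BJ)/def2-SVP in the gas phase. I change the treatment of the low modes and have a barrier of 38.5 kcal/mol in free energy (low modes after Grimme, 1 atm) above the separated molecules at ωB97M-V/def2-TZVP//B3LYP-D3(BJ)/def2-SVP in the gas phase. Then I turn to the standard state and go back to the harmonic treatment, which gives a barrier of 35.5 kcal/mol in free energy (harmonic, 1 M) above the separated molecules at ωB97M-V/def2-TZVP//B3LYP-D3(BJ)/def2-SVP in the gas phase. The other low-mode treatment leaves me with a barrier of 36.6 kcal/mol in free energy (low modes after Grimme, 1 M) above the separated molecules at ωB97M-V/def2-TZVP//B3LYP-D3(BJ)/def2-SVP in the gas phase.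

Now I hold the geometries and change the method. On the geometries optimised at B3LYP-D3(BJ)/def2-SVP, the saddle point's and those of the minima on both sides, the barrier in electronic energy above the separated molecules in the gas phase comes to 16.3 kcal/mol at B3LYP-D3(BJ)/def2-SVP, 15.6 kcal/mol at PBE0-D3(BJ)/def2-SVP, 18.9 kcal/mol at PBE0-D3(BJ)/def2-TZVP, 24.8 kcal/mol at ωB97X-D/6-311+G(d,p) and 24.0 kcal/mol at ωB97M-V/def2-TZVP.

I go through the shifts one at a time, each against the geometry's own level. In electronic energy in the gas phase, the change from B3LYP-D3(BJ)/def2-SVP to PBE0-D3(BJ)/def2-SVP//B3LYP-D3(BJ)/def2-SVP moves the barrier, counted from the separated molecules, by 0.7 kcal/mol, which counts as about the same. I commit to that and move on. In electronic energy in the gas phase, the change from B3LYP-D3(BJ)/def2-SVP to PBE0-D3(BJ)/def2-TZVP//B3LYP-D3(BJ)/def2-SVP raises the barrier, counted from the separated molecules, by 2.6 kcal/mol. One shift remains. In electronic energy in the gas phase, the change from B3LYP-D3(BJ)/def2-SVP to ωB97X-D/6-311+G(d,p)//B3LYP-D3(BJ)/def2-SVP raises the barrier, counted from the separated molecules, by 8.5 kcal/mol.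

Where does the step lead?

The path has a reaction energy in electronic energy between the minima at the two ends of the path at B3LYP-D3(BJ)/def2-SVP in the gas phase that comes to -54.7 kcal/mol.

The calculation also shows a reaction energy in electronic energy between the minima at the two ends of the path at ωB97M-V/def2-TZVP//B3LYP-D3(BJ)/def2-SVP in the gas phase that comes to -50.6 kcal/mol.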